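`C[S@@:8](=[O:5])[CH2:1][CH2:7]C(=O)C(F)(F)F>>C[S:8][OH:5].O=C(C(F)(F)F)[CH:7]=[CH2:1]`

`C[S@@:8](=[O:5])[CH2:1][CH2:7]C=O>>C[S:8][OH:5].O=C[CH:7]=[CH2:1]`

Read from left to right, both reactions drawn here are of one class: each is a sulfoxide syn elimination.

The single change between the two structures is the group on C7: a trifluoroacetyl group in the trifluoroacetyl member, a formyl group in the formyl member. Each reactant is a sulfoxide whose sulfur S8 carries a methyl group, the oxygen O5 and a two-carbon chain. In that chain the methylene carbon C1 is bonded to S8, and the neighbouring methylene carbon C7 bears the hydrogen H7 and the varied carbonyl group. The bond changes are the same in both reactions: H7-C7 breaks, H7-O5 forms and C1-S8 breaks, while C7-C1 rises to a double bond and S8-O5 drops to a single bond. The varied group stands directly on C7, an atom that loses its bond to H7, and C1 is the next atom along the chain. The atoms of the varied group neither gain nor lose a bond as drawn. Both reactions give methanesulfenic acid, in which S8 is bonded to the methyl group and to O5, and O5 bears the former H7. The second product is an alkene with C1 as its terminal methylene carbon and the varied group on C7: trifluoromethyl vinyl ketone from the trifluoroacetyl member, acrolein from the formyl member.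

Electronic energy and the gas phase hold for every barrier here; both levels are asked on one set of geometries, optimised at B3LYP-D3(BJ)/def2-SVP; at 1.0 kcal/mol or less a gap counts as too close to call; either member's barrier starts from the reactant at its lowest located minimum.

At M06-2X/def2-TZVP one finds a barrier of 18.6 kcal/mol for the trifluoroacetyl member and of 20.4 kcal/mol for the formyl member: the trifluoroacetyl member has the lower one, by 1.8 kcal/mol.

For the trifluoroacetyl member the barrier at ωB97M-V/def2-TZVP is 20.1 kcal/mol, for the formyl member it is 22.2 kcal/mol; the gap is 2.1 kcal/mol, and the lower barrier is the trifluoroacetyl member's.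

From M06-2X/def2-TZVP to ωB97M-V/def2-TZVP the trifluoroacetyl member's barrier moves by +1.5 kcal/mol and the formyl member's by +1.8 kcal/mol; the formyl member's barrier less the trifluoroacetyl member's makes a gap of +1.8 kcal/mol before the change and of +2.1 kcal/mol after, a move of 0.3 kcal/mol.

Over 72 counted pairs, made of 66 reactions of this class, barriers move by 1.7 kcal/mol in the median, gaps by 0.1 kcal/mol, each taken without its sign; in eight of ten pairs the gap moves by 0.4 kcal/mol at most; among the 55 pairs with a called gap at M06-2X/def2-TZVP the order is the same at ωB97M-V/def2-TZVP for 55, the other way round for none and too close to call for none; this pair is among those counted.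

When a further pair of the class is taken up, the gap at ωB97M-V/def2-TZVP is usually found within 0.4 kcal/mol of the gap at M06-2X/def2-TZVP; against a gap's 0.1 kcal/mol, a barrier's own median move is 1.7 kcal/mol: twice as much or more; the 0.4 kcal/mol comes from the spread of the gaps' moves and holds nothing of the error of either level.

Worked on this pair: a move of 0.3 kcal/mol, within the 0.4 kcal/mol that eight of ten keep; the trifluoroacetyl member has the lower barrier at M06-2X/def2-TZVP and at ωB97M-V/def2-TZVP alike: the order holds.

How often such an estimate holds was counted on some computed cases of the class; for further cases it may hold less often.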